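`CC(C)[C:9]1=[CH:4][C:6](=O)[C@H:2]1C`

The bond that has to break is C6-C2, the single bond between the carbonyl carbon and the ring carbon that bears the methyl group. No pair of atoms that stands unbonded in the reactant ends up bonded in the product. In the same step C6-C4 rises to a double bond. C9-C2 rises to a double bond, and C4-C9 drops to a single bond. The whole change is `CC(C)[C:9]1=[CH:4][C:6](=O)[C@H:2]1C>>CC(C)/[C:9]([CH:4]=[C:6]=O)=[CH:2]/C`.

The reactant, `CC(C)C1=CC(=O)[C@H]1C`, is a four-membered carbon ring with one ring double bond and a ketone carbonyl in the ring. With labels it is `CC(C)[C:9]1=[CH:4][C:6](=O)[C@H:2]1C`. Going round the ring from the carbonyl carbon C6, the next atom is C2, a stereocentre that carries one hydrogen and the methyl group. From C2 the ring continues to C9, which carries the isopropyl group and no hydrogen. C9 is doubly bonded to C4, which carries one hydrogen and is joined back to C6. The carbonyl oxygen is attached to C6, and no other heteroatom is present.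

The product, `C/C=C(\C=C=O)C(C)C`, has no ring; with labels it is `CC(C)/[C:9]([CH:4]=[C:6]=O)=[CH:2]/C`. It is an open-chain ketene and an isomer of the reactant, and no hydrogen changes its atom. C6 keeps its oxygen and is the central carbon of the ketene unit. C4 keeps its hydrogen and links that unit to C9. C9 keeps the isopropyl group and is now the branching carbon of the chain. C2 keeps its hydrogen and its methyl group, stands at the end of the chain, and is no longer a stereocentre. As drawn, the methyl group on C2 and the isopropyl group on C9 stand on opposite sides of the double bond between those two atoms.

For this reaction's class there is a card, counted over 35 reactions that we computed ourselves; as drawn, each is an electrocyclic ring opening of a cyclobutenone to a vinylketene, and each has a path that joins its two ends; all of them lie outside the larger kinds of reactant in this class, and have an alkyl group as their varied group. A barrier counts from the minimum at the reactant end of the path; all energies are electronic, at ωB97M-V/def2-TZVP//B3LYP-D3(BJ)/def2-SVP in the gas phase. On the card the middle eight tenths of the barriers run from 25.5 kcal/mol to 37.3 kcal/mol, around a median of 31.8 kcal/mol. With each member left out in turn, the median of the others misses its barrier by 3.9 kcal/mol on the mean and comes within two kcal/mol for 34% of them. Left out in its turn, this reaction is given 31.6 kcal/mol. Calculated, the barrier is 33.0 kcal/mol. Against the card's middle eight tenths this barrier lies inside the span. At 1.4 kcal/mol too low, the estimate's miss is smaller than the card's mean error of 3.9 kcal/mol. At the saddle point, for C6-C2 eight of ten of the card's reactions have 2.10 Å to 2.17 Å, the card estimates 2.12 Å, and the calculation gives 2.11 Å. As judged by how far its bonds have changed, the saddle point is central.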